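Groups on and next to the reacting atoms, read off the drawing of this step: `CC(N)(C[CH:4](C)C)[C:9](C)=[O:3]>>CC1(N)C[C:4](C)(C)[C:9]1(C)[OH:3]`. Its class: steps of two public data sets, computed anew, in which bonds between the same elements form, break and change their order in the same pattern. The reactant, `C[C:9](=[O:3])C(C)(N)C[CH:4](C)C`, is an open-chain amino ketone with no ring and no formal charge. C9 is its carbonyl carbon: it carries O3 by a double bond, a methyl group and a quaternary carbon. That quaternary carbon, the neighbour of C9, bears an amino group, another methyl group and a methylene group. The methylene carbon is bonded to C4. C4 is a tertiary carbon at the end of the chain, and it carries two methyl groups, the methylene group and one hydrogen, H4. Along the chain, two carbons lie between C4 and C9: the methylene carbon and the quaternary carbon. O3 is bonded to C9 alone and carries no hydrogen in the reactant. The amino group stands one carbon away from C9 and two carbons away from C4, and its bonds stay as drawn. Reactant and product are isomers: one molecule goes in, one comes out, and nothing joins or leaves. Four bonds change, all among C4, C9, O3 and H4. C4-H4 breaks and O3-H4 forms, which takes H4 from carbon to oxygen. C4-C9 forms, and C9-O3 drops to a single bond. At the saddle point C4, H4, O3 and C9 form a ring of four atoms. The product, `C[C:4]1(C)CC(C)(N)[C:9]1(C)[OH:3]`, is a cyclobutanol, with a new four-membered carbon ring. In it C9 bears a hydroxyl group and a methyl group, and C4 bears its two methyl groups. On geometries from B3LYP-D3(BJ)/def2-SVP throughout: electronic energies in the gas phase, with barriers from the minimum at the reactant end of the path. 87.5 kcal/mol at B3LYP/def2-SVP, 86.1 kcal/mol at B3LYP-D3(BJ)/def2-SVP: this step's barrier moves by -1.4 kcal/mol between the two. Among the 95 steps of its class computed alike the median move is -0.5 kcal/mol; between -1.4 kcal/mol and 0.0 kcal/mol lie eight of ten: this step lies at the lower edge of that span. The class's median move, -0.5 kcal/mol, is small: what counts on a next step of this class computed alike is the allowance: the barrier at B3LYP/def2-SVP with the median added came within 0.9 kcal/mol of the barrier at B3LYP-D3(BJ)/def2-SVP in eight of ten or more of these steps. On this step itself 87.5 kcal/mol with the median added gives 87.0 kcal/mol, 0.9 kcal/mol from the 86.1 kcal/mol at B3LYP-D3(BJ)/def2-SVP: within that allowance; without the median added the miss is 1.4 kcal/mol; this step is one of the 95 steps counted.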